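`CC(=O)[C:8]#[N+:6][O-:7].CS(=O)(=O)[C:2](C)=[CH2:1]`

Student: How far does the barrier of this cycloaddition depend on the level at which it is evaluated?

Tutor: Begin with the bonds. C8-C2 forms and O7-C1 forms, and these are the two new bonds of the step. One partner is `CC(=O)[C:8]#[N+:6][O-:7]`, in which C8, N6 and O7 stand in a row, C8 bearing an acetyl group and O7 a formal negative charge next to the positive N6. Its counterpart is `CS(=O)(=O)[C:2](C)=[CH2:1]`, where C2 carries a methyl group and a methylsulfonyl group and C1 is a plain methylene end. In the drawn structures C8-N6 drops to a double bond and C2-C1 drops to a single bond. The product is `CC(=O)[C:8]1=[N:6][O:7][CH2:1][C@:2]1(C)S(C)(=O)=O`, a ring of five atoms as drawn. At the saddle point the reacting atoms C8, N6, O7, C1 and C2 form a ring of five atoms.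

The saddle point and the minima on both sides were optimised at B3LYP-D3(BJ)/def2-SVP in the gas phase. Every further level is a single point on those geometries. What does each change of level do to the barrier? How high does the barrier then stand at each level? And what does the reaction energy come to?

A word on the convention: what follows is electronic energy at B3LYP-D3(BJ)/def2-SVP in the gas phase wherever nothing else is named, with each barrier counted from the separated molecules.

Now the shifts, starting with the change of basis set alone: in electronic energy in the gas phase, the change from B3LYP-D3(BJ)/def2-SVP to B3LYP-D3(BJ)/6-31G(d)//B3LYP-D3(BJ)/def2-SVP moves the barrier, counted from the separated molecules, by 0.1 kcal/mol, which counts as about the same. Next comes the second family of levels: in electronic energy in the gas phase, the change from B3LYP-D3(BJ)/def2-SVP to M06-2X/6-311+G(d,p)//B3LYP-D3(BJ)/def2-SVP raises the barrier, counted from the separated molecules, by 6.4 kcal/mol. For the last level, in electronic energy in the gas phase, the change from B3LYP-D3(BJ)/def2-SVP to M06-2X/def2-TZVP//B3LYP-D3(BJ)/def2-SVP raises the barrier, counted from the separated molecules, by 10.3 kcal/mol.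

The barriers themselves come in the same order: on the geometries optimised at B3LYP-D3(BJ)/def2-SVP, the saddle point's and those of the minima on both sides, the barrier in electronic energy above the separated molecules in the gas phase comes to 6.5 kcal/mol at B3LYP-D3(BJ)/def2-SVP, 6.6 kcal/mol at B3LYP-D3(BJ)/6-31G(d), 12.9 kcal/mol at M06-2X/6-311+G(d,p) and 16.7 kcal/mol at M06-2X/def2-TZVP.

That leaves the reaction energies. At the geometry's own level the calculation finds a reaction energy of -50.2 kcal/mol in electronic energy between the separate, relaxed molecules of the two sides at B3LYP-D3(BJ)/def2-SVP in the gas phase. The single point next in line yields a reaction energy of -51.6 kcal/mol in electronic energy between the separate, relaxed molecules of the two sides at B3LYP-D3(BJ)/6-31G(d)//B3LYP-D3(BJ)/def2-SVP in the gas phase. Then there is a reaction energy of -53.6 kcal/mol in electronic energy between the separate, relaxed molecules of the two sides at M06-2X/6-311+G(d,p)//B3LYP-D3(BJ)/def2-SVP in the gas phase. The list closes with a reaction energy of -49.4 kcal/mol in electronic energy between the separate, relaxed molecules of the two sides at M06-2X/def2-TZVP//B3LYP-D3(BJ)/def2-SVP in the gas phase.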